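I begin with what the forecaster could see: the drawn structures, the list of bonds that change, and the question. It saw no number of the calculation. Let me look at the same drawings.

The reactant is `[H]/[N:6]=[CH:7]\[C:1](=O)[NH2:9]`. C1 carries an oxygen and the amino nitrogen N9. C1 is bonded to C7, and C7 is double-bonded to N6. The product is `O=[C:1]=[CH:7][NH:6][NH2:9]`. There N9 sits on N6, and C1 is double-bonded to oxygen on one side and to C7 on the other. So the amino group changes its partner. C1-N9 breaks. N9-N6 forms. C1-C7 rises to a double bond. C7-N6 drops to a single bond. The reacting atoms C1, C7, N6 and N9 form a ring of four atoms at the transition state.

Now the forecast. The forecaster reasoned that the reactant is a stabilised amide joined to an imine. It reasoned that the product holds a weak nitrogen-nitrogen single bond and a cumulated ketene. The forecaster concluded that the transition state should therefore look like the product. The forecaster thought that the lone pair on the migrating amino group could ease the shift somewhat. It reasoned that joining two nitrogens that each bear a lone pair would cost repulsion. The small ring and the lost amide stabilisation were expected to add to the barrier as well. For the geometry, the forecaster expected the breaking bond to be heavily stretched. It expected the new nitrogen-nitrogen contact to be fairly short but longer than in a hydrazine. From that pair of lengths the forecaster judged the transition state to be late.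

The RGD1 data set gives the saddle point and the energies: electronic energies at B3LYP-D3/TZVP in the gas phase, each side as the set optimised it. Ours, on the set's geometries, are the bond orders (Wiberg, IAO basis) and the IAO charges, at B3LYP-D3(BJ)/def2-SVP. The set assigned the saddle point to this reaction with a trained classifier, and it reports no path followed from it at a DFT level.

I take the geometry before the energies. At the new bond, the optimised saddle point has N9-N6 at 1.81 Å at the transition state. The forecast of 1.75 Å for N9-N6 was 0.06 Å too short, which counts as a hit. Next the bond that breaks, and here I find C1-N9 at 1.63 Å. On this length, the forecast of 2.10 Å for C1-N9 was 0.47 Å too long.

Then the bond orders. The saddle point shows N9-N6 with a bond order of 0.68 and C1-N9 with a bond order of 0.75. The two bonds of the backbone come next: C1-C7 with a bond order of 1.37 and C7-N6 with a bond order of 1.23.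

How far has each bond come? N9-N6 stands at 67% of its change in bond order, and C1-N9 stands at 38% of its change in bond order. At the transition state, C1-N9 is less advanced than N9-N6. On average the two forming and breaking bonds stand at 53% of their change in bond order at the transition state. As for the look of the saddle point, the blind forecast that the transition state would be late does not hold: this is a central transition state.

Now the energies. The two sides differ by a 54.2 kcal/mol reaction energy. For the way back, the data set has a reverse barrier of 35.7 kcal/mol above the product. In the forward direction the calculation gives a barrier of 90.0 kcal/mol above the reactant. The blind forecast of 80.0 kcal/mol for the barrier was 10.0 kcal/mol too low.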